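How high is the barrier of this step, and which new bond is the shorter one at its transition state? I write the reaction down before anything else: `s1ccc(c1)/[CH:8]=[CH:1]/C(N1C[C@@H]([C@@H](O)C1)O)=O.[CH:4]1C[CH:7]=[CH:3][CH:9]=1.c1c(cccc1)Nc1c(c(=O)c1Nc1ccccc1)=O>>[C@@H]1(O)[C@H](CN(C(=O)[C@H:1]2[C@H:4]3[CH:9]=[CH:3][C@H:7](C3)[C@@H:8]2c2cscc2)C1)O.c1ccc(cc1)Nc1c(c(c1=O)=O)Nc1ccccc1`.

Read left to right, the step is a Diels-Alder reaction of an unsaturated carbonyl compound with a squaramide beside it.

I begin with the substrate. C1 and C8 are joined by its drawn double bond. C1 carries the amide carbonyl. The amide nitrogen lies in a saturated five-membered ring with two hydroxyl groups. C8 carries the thiophene ring.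

Now the cyclopentadiene. Its drawn double bonds are C7-C3 and C9-C4, with C3-C9 between them. An unlabelled methylene group closes the ring between C7 and C4.

Next I compare the two sides. Two bonds form: C8-C7 and C1-C4. C1-C8 becomes single. C7-C3 falls to a single bond, and so does C9-C4. C3-C9 rises to a double bond. The diphenylsquaramide appears unchanged on both sides. None of its atoms bears a label.

I look at the substrate's two alkene carbons again. C1 has the carbonyl beside it and C8 has the thiophene ring, so the two forming bonds have different surroundings. Does that show at the transition state? Which new bond is the shorter one there? Both energies and geometries were computed with OrbMol v2, a neural network potential. The potential was built to copy ωB97M-V with def2-TZVPD. Geometries and energies both include a correction from a small network taught on like steps at the potential's target DFT level.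

C8-C7 at the transition state, 2.12 Å, is shorter than C1-C4, 2.30 Å. I set the finished bonds beside those distances: C8-C7 at 1.57 Å at the end of the path and C1-C4 at 1.57 Å at the product end.

Lengths are one measure, and I want a second: the bond orders are Wiberg values, by GFN2-xTB. What do the two new bonds show? The saddle point has C8-C7 with a bond order of 0.35 in the transition state and C1-C4 with a bond order of 0.26. Then I turn to the substrate's alkene, and there I find C1-C8 with a bond order of 1.43. What about the diene? Its two drawn double bonds appear as C7-C3 with a bond order of 1.45 and C9-C4 with a bond order of 1.50. The bond between them has C3-C9 with a bond order of 1.39.

That covers the geometry, and I move on to the energy. The scale is gas-phase electronic energy, from the minimum at the start of the path; in that minimum the molecules form one complex. For this step the computation returns an 18.5 kcal/mol barrier. The barrier starts from a single arrangement and conformer of the partners, and a lower one is not ruled out.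

One question remains: where does the step finish? The calculation places it at a -21.0 kcal/mol reaction energy, from the first minimum to the last, with the products together as one complex. A hydrogen bond that is not drawn joins a hydrogen on nitrogen of the diphenylsquaramide to a carbonyl oxygen (two bonds from C1) at all three points. The drawing leaves out a hydrogen bond from another hydrogen on nitrogen of the diphenylsquaramide to a carbonyl oxygen (two bonds from C1), present at all three points. The carbonyl group on the alkene lies under the diene (endo), and the other approach is not told here.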